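`COC(=O)[C:2]1=[C:6](c2c(F)c(F)c(F)c(F)c2F)[C@H:9]2O[C@@H:8]1[CH:4]=[CH:5]2`

The bonds that have to be broken are C9-C6 and C8-C2, and none has to be made between atoms that are apart on the left of `COC(=O)[C:2]1=[C:6](c2c(F)c(F)c(F)c(F)c2F)[C@H:9]2O[C@@H:8]1[CH:4]=[CH:5]2>>COC(=O)[C:2]#[C:6]c1c(F)c(F)c(F)c(F)c1F.o1[cH:9][cH:5][cH:4][cH:8]1`. The step drawn here, read from left to right, is a retro-Diels-Alder loss of an alkyne from a 7-oxanorbornadiene to a furan. The reactant is a bicyclic molecule of six ring carbons and one ring oxygen. C8 and C9 are its bridgehead atoms; each bears one hydrogen, and the oxygen links the two. Two carbon bridges of two atoms each also run between them. One bridge is C4 and C5, joined by a double bond, each with one hydrogen. The other is C2 and C6, also joined by a double bond: C2 is bonded to C8 and carries the methyl ester group, and C6 is bonded to C9 and carries the pentafluorophenyl ring. The six carbons make up a six-membered ring, and the oxygen closes two five-membered rings, one through each bridge. In the alkyne, C2-C6 rises to a triple bond, with the ester group on C2 and the pentafluorophenyl ring on C6 as its two ends. In the furan, C9-C5 and C4-C8 each rise to a double bond and C5-C4 drops to a single bond; its ring consists of C8, C4, C5, C9 and the oxygen, with one hydrogen on each carbon. In this class one molecule passes through the saddle point; its barriers here are measured from the reactant at its lowest located minimum, at B3LYP-D3(BJ)/def2-SVP, gas phase, on that level's own geometries and harmonic frequencies. To the electronic barrier is added the change in zero-point energy, the energy that a molecule's vibrations keep even at absolute zero. This step's barrier is 35.4 kcal/mol in electronic energy and 32.9 kcal/mol with zero-point energy: a correction of -2.5 kcal/mol. 222 of this class's steps give a median correction of -2.9 kcal/mol; their middle four fifths span -3.4 kcal/mol to -2.3 kcal/mol; the step told here lies inside that range. With only the electronic barrier of a further step in hand: take off 2.9 kcal/mol, keep 0.6 kcal/mol as margin; at least four of five counted steps lay inside. What the median correction gives here, 32.5 kcal/mol, misses the computed 32.9 kcal/mol by 0.4 kcal/mol: inside the margin. With the geometries unchanged, a better level, ωB97M-V/def2-TZVP, gives this step an electronic barrier of 42.4 kcal/mol.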